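`CC(=O)[N-:4][N+:7](C)=[CH2:3].N#CC[CH:2]=[CH2:1]`

The bonds that have to be made are C3-C1 and N4-C2, and the reaction that makes them is drawn as `CC(=O)[N-:4][N+:7](C)=[CH2:3].N#CC[CH:2]=[CH2:1]>>CC(=O)[N:4]1[N:7](C)[CH2:3][CH2:1][C@H:2]1CC#N`. As drawn, from left to right, this step is a 1,3-dipolar cycloaddition of an azomethine imine to an alkene. The azomethine imine `CC(=O)[N-:4][N+:7](C)=[CH2:3]` is an open chain of three reacting-end and middle atoms: C3, N7 and N4. C3 is a terminal methylene carbon, doubly bonded to N7. N7 is the middle atom, and it carries a methyl group and the formal positive charge. N4 carries the formal negative charge and an acetyl group, attached through its carbonyl carbon. The alkene `N#CC[CH:2]=[CH2:1]` has a terminal methylene carbon, C1, doubly bonded to C2. C2 carries one hydrogen and a cyanomethyl group, in which a methylene carbon links C2 to the cyano group. The new bond C3-C1 joins the two methylene ends, and the new bond N4-C2 joins the acetyl-bearing nitrogen to the substituted alkene carbon. C3-N7 drops to a single bond, and C1-C2 drops to a single bond. The product `CC(=O)[N:4]1[N:7](C)[CH2:3][CH2:1][C@H:2]1CC#N` contains a new five-membered ring in which N4 and N7 are adjacent. Both nitrogens are now neutral, C3 and C1 are ring methylene carbons, and C2 is a stereocentre bearing the cyanomethyl group. Both barriers count from the separated molecules, at B3LYP-D3(BJ)/def2-SVP, with geometries and harmonic frequencies of that level, as ideal gases at 298.15 K and 1 atm each; in this class two molecules meet at the saddle point. The path computed for this step runs through the endo saddle point, though the exo one is lower in energy. A free energy of activation holds more than the electronic barrier: the changes in zero-point energy and thermal enthalpy, and the entropy change times minus the temperature. This step has an electronic barrier of 4.8 kcal/mol; in free energy it stands at 20.0 kcal/mol: a correction of +15.2 kcal/mol. At the saddle point the two partners travel and tumble as one body; the free motion that is lost shows in the entropy term, +14.2 kcal/mol by itself. 101 steps of the class are counted: their median correction is +14.6 kcal/mol, and four of five run from +13.8 kcal/mol to +15.4 kcal/mol; this step's correction lies inside that range. An estimate for a further step of the class: its electronic barrier and 14.6 kcal/mol on top, give or take 0.8 kcal/mol; at least four counted steps in five bear that out. On this step the rule predicts 19.4 kcal/mol, the calculation finds 20.0 kcal/mol, 0.6 kcal/mol away, inside the margin.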